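Start with the drawing: `Cl[C:6]1=[CH:5][CH2:10][CH2:11][CH:1]=[CH:9]1.[CH2:4]=[CH2:2]>>Cl[c:6]1[cH:5][cH:10][cH:11][cH:1][cH:9]1.[CH3:4][CH3:2]`. C10 and C11 are neighbouring methylene carbons of the ring, each with two hydrogens. C5 is bonded to C10 and C1 is bonded to C11, and both of those neighbours are double-bond carbons with one hydrogen each. The chlorine sits on C6, the far end of the C6-C5 double bond, two ring bonds from C10 and three from C11. On the other side, C4 and C2 carry hydrogens and nothing else. The step drawn here, read from left to right, is a transfer of two hydrogens from a dihydroarene to an alkene, drawn as one step.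

The dihydroarene, `Cl[C:6]1=[CH:5][CH2:10][CH2:11][CH:1]=[CH:9]1`, is a six-membered carbon ring with two double bonds and one chlorine. The alkene, `C=C`, is plain ethene. In the ring, the double bonds are C6-C5 and C1-C9, linked through the single bond C9-C6, and C10-C11 is the single bond between the two methylene carbons.

Now the changes. H10 goes from C10 to C4: H10-C10 breaks and H10-C4 forms. H11 goes from C11 to C2: C11-H11 breaks and H11-C2 forms. That makes two bonds to hydrogen broken and two formed, one of each per ethene carbon. C4-C2 drops to a single bond. In the ring, C10-C11, C10-C5, C11-C1 and C9-C6 all gain double-bond character, while C1-C9 and C6-C5 give up double-bond character. New in the products: `Cl[c:6]1[cH:5][cH:10][cH:11][cH:1][cH:9]1` has a benzene ring, with C10 and C11 bearing one hydrogen each and the chlorine on C6, and `[CH3:4][CH3:2]` is ethane, with C4 and C2 as methyl carbons.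

The geometries come from B3LYP-D3(BJ)/def2-SVP; the barriers, electronic energies in the gas phase, count from the separated molecules. +1.7 kcal/mol: by so much this step's barrier moves from M06-2X/def2-TZVP, 32.5 kcal/mol, to ωB97M-V/def2-TZVP, 34.2 kcal/mol. Its class, 33 steps computed alike, has a median of +1.3 kcal/mol for that change, with eight of ten from +0.9 kcal/mol to +1.7 kcal/mol: this step lies at the upper edge of that span. What to allow for on a next step of this class computed alike: 0.4 kcal/mol around the barrier at M06-2X/def2-TZVP with the class's median added, as in eight of ten or more of these steps. This step's own sum, 33.8 kcal/mol, misses its barrier at ωB97M-V/def2-TZVP by 0.4 kcal/mol: within the allowance; without the median added the miss is 1.7 kcal/mol; this step is itself among the 33 steps counted.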